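`CC(=O)[CH:2]=[N+:5]=[N-:8].C1COC([C:1]#[N:6])O1>>CC(=O)[C@H:2]1[N:5]=[N:8][N:6]=[C:1]1C1OCCO1`

`[CH2:2]=[N+:5]=[N-:8].C1COC([C:1]#[N:6])O1>>C1COC([C:1]2=[N:6][N:8]=[N:5][CH2:2]2)O1`

Each of the two reactions drawn here, read from left to right, is a 1,3-dipolar cycloaddition of a diazo compound to a cyano group.

The cyano partner is the same in both: a five-membered ring of three carbons and two oxygens, in which the carbon between the two oxygens bears the cyano group, with C1 triple-bonded to N6. The reacting chain of the diazo partner is also the same: C2 is bonded to N5, and N5 to the terminal N8, with a positive formal charge on N5 and a negative one on N8. In each reaction two bonds form, C2-C1 and N8-N6, and no bond breaks as drawn. C2-N5 drops to a single bond, and C1-N6 drops to a double bond. The one group that is changed sits on C2, an atom that gains a bond. In the acetyl member, C2 bears one hydrogen and an acetyl group, attached through its carbonyl carbon; in the hydrogen member, a second hydrogen takes the place of the acetyl group. Each product contains a new five-membered ring of two carbons and three nitrogens, closed through C2, N5, N8, N6 and C1. C1 there carries the ring with the two oxygens, and C2 keeps its two substituents.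

Gaps of 1.0 kcal/mol or less are left uncalled; the barriers are given in electronic energy, in the gas phase; for either member a barrier is the height above the separated molecules; one set of geometries, from B3LYP-D3(BJ)/def2-SVP, serves both levels.

At M06-2X/def2-TZVP, the acetyl member has a barrier of 23.4 kcal/mol and the hydrogen member one of 17.9 kcal/mol: the hydrogen member has the lower barrier, by 5.5 kcal/mol.

The acetyl member's barrier stands at 20.8 kcal/mol and the hydrogen member's at 16.6 kcal/mol at ωB97M-V/def2-TZVP, a gap of 4.2 kcal/mol with the hydrogen member as the lower.

The acetyl member's barrier moves by -2.6 kcal/mol from M06-2X/def2-TZVP to ωB97M-V/def2-TZVP, the hydrogen member's by -1.3 kcal/mol; with its sign, as the hydrogen member's barrier less the acetyl member's, the gap reads -5.5 kcal/mol and then -4.2 kcal/mol: a move of 1.3 kcal/mol.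

With 47 pairs of 39 reactions of this class counted, 1.3 kcal/mol is the median size of a barrier's move and 0.4 kcal/mol that of a gap's; eight of ten gaps move by 1.2 kcal/mol or less; where the gap is called at M06-2X/def2-TZVP, in 37 pairs, the order holds at ωB97M-V/def2-TZVP in 35, turns in none and is too close to call in 2; the count takes in this pair too.

Where a further pair of the class comes in, carry the gap over from M06-2X/def2-TZVP to ωB97M-V/def2-TZVP unchanged and allow 1.2 kcal/mol, which covers eight cases of ten; a barrier by itself moves by 1.3 kcal/mol in the median, at least twice as far as a gap (0.4 kcal/mol); these numbers leave aside how near either level comes to the truth.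

Worked on this pair: a move of 1.3 kcal/mol, beyond the allowance of 1.2 kcal/mol; the pair's order holds: the hydrogen member has the lower barrier at M06-2X/def2-TZVP and at ωB97M-V/def2-TZVP.

How often such an estimate holds was counted on some computed cases of the class; for further cases it may hold less often.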